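Look at the drawing with me: `CC(C)(c1cccc(F)c1)[CH:1]=[O+:3][BH3-:5]>>CC(C)(c1cccc(F)c1)[CH2:1][O:3][BH2:5]`. Start at C1, the carbonyl carbon of an aldehyde. Next to it stands a quaternary carbon carrying two methyl groups and a phenyl ring, and on that ring a fluorine sits meta to the point of attachment. The step drawn here, read from left to right, is a hydride shift from boron to carbon in the Lewis adduct of a borane and a carbonyl compound.

What exactly is the molecule on the left, `[BH3-:5][O+:3]=[CH:1]C(C)(C)c1cccc(F)c1`? You have the aldehyde with a borane bound at its oxygen. O3 is drawn with a formal plus charge and a double bond to C1. B5 is drawn with a formal minus charge and three hydrogens, and one of those three is named H5, the atom to watch.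

And the molecule on the right, `[BH2:5][O:3][CH2:1]C(C)(C)c1cccc(F)c1`? You now have an alkoxyborane, with no formal charge on any atom. C1 has become a methylene carbon bearing two hydrogens, and H5 is one of them. B5 bears the other two hydrogens, those that were never labelled.

Which bonds must you mark on your drawing? The C1-H5 bond is new on the product side. The B5-H5 bond is gone. Now look between C1 and O3: C1-O3 drops to a single bond.

Throughout this class one molecule becomes another; both reaction energies are differences between the reactant and the product, each at its lowest located minimum, product side less reactant side; energies, geometries and harmonic frequencies alike come from B3LYP-D3(BJ)/def2-SVP, gas phase; each species counts as an ideal gas at 1 atm, 298.15 K. This step's reaction energy: -37.5 kcal/mol in electronic energy, -34.2 kcal/mol in free energy; the correction is +3.3 kcal/mol. The number of molecules stays the same, so translation and nearly all rotation carry over: the entropy term alone comes to +1.0 kcal/mol; zero-point energy and thermal enthalpy make up the other +2.3 kcal/mol of the correction. Taking every class together, over 14,077 computed steps in which one molecule becomes another, none larger than 26 non-hydrogen atoms, 0.0 kcal/mol is the median correction, and from -1.7 kcal/mol to +2.8 kcal/mol lie four in five; for a step whose class is not counted, that gives: the electronic reaction energy as it stands, margin 2.8 kcal/mol. Among 253 counted steps of this class the median correction is +2.8 kcal/mol; +1.7 kcal/mol to +3.7 kcal/mol holds four in five; this step lies inside that range. The class's rule gives a further step's reaction energy in free energy as its electronic reaction energy plus 2.8 kcal/mol, give or take 1.1 kcal/mol, that range's farthest reach from its median; the margins told here describe the correction's spread, not the reaction energy's accuracy. On this step the coarser rule adds nothing: -37.5 kcal/mol against -34.2 kcal/mol computed, 3.3 kcal/mol apart, outside the coarser rule's margin of 2.8 kcal/mol. The class's rule yields -37.5 kcal/mol plus 2.8 kcal/mol, that is -34.7 kcal/mol, and leaves 0.5 kcal/mol to the computed -34.2 kcal/mol: inside the class's margin of 1.1 kcal/mol; the nearer estimate is the class's.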